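What could the forecaster see, and what not? It saw the two reactants, `O=[C:1]=[O:8]` and `[H]/N=[C:2](/C=C)[OH:9]`, the product `[H]/N=[C:2](/C=C)[O:8][C:1](=O)[OH:9]`, and the list of bonds that change. It saw no energy, no distance and no bond order. From the drawings alone anyone can read the following. C1-O9 forms and C2-O8 forms, while C2-O9 breaks. The hydroxyl hydrogen is bonded to O9 in the reactant and in the product alike. The reacting atoms C1, O8, C2 and O9 make a ring of four atoms at the transition state.

How high would the barrier be? The forecaster reasoned that carbon dioxide would have to bend strongly. It thought O8 a very poor nucleophile. It argued that the bond from C2 to O9 should be hard to break, since it thought that bond conjugated with the imine and vinyl groups. The forecaster reasoned that no proton relay would ease the build-up of charge, since the hydrogen would stay on O9. It thought that the imine nitrogen and the vinyl group could support some positive charge on C2, but it expected a very high barrier all the same.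

What of the geometry? The forecaster pictured O9 as a bridge between the two carbons. It judged O9 the better nucleophile of the two oxygens, so it expected the new bond from C1 to O9 to be fairly well formed. It expected the bond from C2 to O9 to be clearly stretched but partial. With both of these bonds partial, the forecaster concluded that the transition state would be central.

Before any number counts, one has to know where it comes from.

The saddle point and the energies are the RGD1 data set's: electronic energies at B3LYP-D3/TZVP in the gas phase, each side as the set optimised it, each molecule on its own. The set assigned the saddle point to this reaction with a trained classifier and reports no path followed from it at a DFT level. Bond orders (Wiberg, IAO basis) and IAO charges are ours, at B3LYP-D3(BJ)/def2-SVP on the set's geometries.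

What has to be known about the bridge is how close O9 sits to each carbon. The optimised saddle point has a C1-O9 distance of 1.56 Å at the transition state. On this new bond, the forecast of 1.60 Å for C1-O9 was 0.04 Å too long, which counts as a hit. The other side of the bridge is the breaking bond, and here the structure shows a C2-O9 distance of 1.96 Å. The forecast of 1.75 Å for C2-O9 was 0.21 Å too short.

The fourth side of the ring remains to be asked about. The calculation finds a C2-O8 distance of 2.19 Å, and C2-O8 at the transition state, 2.19 Å, is longer than C2-O9, 1.96 Å.

Distances alone do not say how much bonding there is, and the bond orders speak to that. The saddle point carries a C1-O9 bond order of 0.67 at the transition state, a C2-O8 bond order of 0.18 and a C2-O9 bond order of 0.33. The bond inside the carbon dioxide unit comes with a C1-O8 bond order of 1.47. How far has each bond changed between the reactant picture and the product picture? In shares of that change, C1-O9 has made 64% of its change in bond order at the transition state, and C2-O9 has made 69% of its change in bond order. For the remaining bond, C2-O8 has made 20% of its change in bond order. At the transition state, C2-O8 is less advanced than C1-O9, and at the transition state, C2-O9 is further along than C2-O8. One figure gathers this spread: the analysis yields a synchronicity of 0.70 at the transition state. And the mean: on average the three forming and breaking bonds stand at 51% of their change in bond order at the transition state. As to where the saddle point stands between the two sides, the blind forecast that the transition state would be central holds: the saddle point is central.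

What is left is the energy. How do the two sides compare? The product side comes out with a 9.5 kcal/mol reaction energy. For the way back there is a 46.7 kcal/mol reverse barrier above the product. In the forward direction the computed climb is a 56.2 kcal/mol barrier above the separate reactants. Against that figure, the blind forecast of 66.0 kcal/mol for the barrier was 9.8 kcal/mol too high.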